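`CC(=O)c1ccc([C:8]#[N+:5][CH-:9]/[CH:2]=[CH:1]/C)cc1`

Exam question: Follow the reaction below from the reactant end of its path to the product end, and state its barrier and its reaction energy.

The bond to be made is C8-C1; the other bonds of the chain stay in place, with some drawn orders shifted: `CC(=O)c1ccc([C:8]#[N+:5][CH-:9]/[CH:2]=[CH:1]/C)cc1>>CC(=O)c1ccc([C:8]2=[N:5][CH:9]=[CH:2][C@H:1]2C)cc1`. On the left, C8 carries a benzene ring and is drawn triple to N5, which bears a positive formal charge. The ring holds an acetyl group para to C8, on both sides of the arrow, and the drawing changes no bond of that group. N5 is joined to C9, which bears a negative formal charge, and C9 is joined to C2. C2 is drawn double to C1, and C1 carries the methyl group and one hydrogen. The chain runs from C8 through N5, C9 and C2 to C1, so the new bond C8-C1 closes a ring. On the right the two formal charges are gone and C8-N5 is drawn double. C2-C1 drops to a single bond, and C9-C2 rises to a double bond. The ring of the product has five members, four carbons and one nitrogen. C1 is a stereocentre there, with its configuration as drawn.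

As drawn, from left to right, this step is a 1,5-electrocyclisation of a C-vinyl nitrile ylide.

Here the level is B3LYP-D3(BJ)/def2-SVP in the gas phase, energies are told in electronic energy and a barrier is measured from the minimum at the reactant end of the path, save where something else is named. Bond orders are Wiberg bond orders in the IAO basis and charges are IAO charges.

The bond to look at along the path is C8-C1, which joins the carbon bearing the benzene ring to the carbon bearing the methyl group. 3% of the way along the stretch of the path in which the bonds change, the electronic energy at B3LYP-D3(BJ)/def2-SVP in the gas phase lies 8.6 kcal/mol above the minimum at the reactant end of the path; C8-C1 measures 2.76 Å (bond order 0.13).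

How high is the barrier? The calculation gives a barrier of 11.4 kcal/mol above the minimum at the reactant end of the path, in electronic energy at B3LYP-D3(BJ)/def2-SVP in the gas phase. Beside it stands a barrier of 8.6 kcal/mol above the minimum at the reactant end of the path, in electronic energy at ωB97M-V/def2-TZVP//B3LYP-D3(BJ)/def2-SVP in the gas phase.

Where does the transition state lie? The transition state comes at 33% of the stretch of the path in which the bonds change. Is that transition state early or late? Judged by how far the bond change has come at the transition state, 25% (under 40% early, over 60% late), the transition state is early; the per cent of the stretch says where it lies on the way, which is another measure. By which point of the stretch has C8-C1 made half of its change? C8-C1 has made half of its change by 50% of the stretch of the path in which the bonds change. The path has a single stage.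

C8-C1 is again the bond to look at. 99% of the way along the stretch of the path in which the bonds change, the electronic energy at B3LYP-D3(BJ)/def2-SVP in the gas phase lies 18.2 kcal/mol below the minimum at the reactant end of the path; C8-C1 measures 1.66 Å (bond order 0.94). The point at 99% of that stretch is not the path's end: its energy stands 22.3 kcal/mol above the minimum at the product end of the path. In the calculation the step has a -40.5 kcal/mol reaction energy between the minima at the two ends of the path, in electronic energy at B3LYP-D3(BJ)/def2-SVP in the gas phase. This step's reaction energy is better taken from ωB97M-V/def2-TZVP, which on the same geometries gives -49.8 kcal/mol.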